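`COC(=O)[N:7]=[N+:8]=[N-:5].C[CH:1]=[CH2:9]>>COC(=O)[N:7]1[N:8]=[N:5][C@H:1](C)[CH2:9]1`

`COC(=O)[N:7]=[N+:8]=[N-:5].CC(C)O[CH:1]=[CH2:9]>>COC(=O)[N:7]1[N:8]=[N:5][C@@H:1](OC(C)C)[CH2:9]1`

As drawn, from left to right, either reaction is a 1,3-dipolar cycloaddition of an azide to an alkene.

Both the methyl member and the isopropoxy member start from the same azide, methyl azidoformate: a chain N7, N8, N5 in which N7 carries a methoxycarbonyl group, N8 a formal positive charge and N5 a formal negative charge. N7-N8 and N8-N5 are drawn as double bonds. The partner in each case is a terminal alkene with a double bond C9-C1, where C9 is a methylene end. The bond changes are shared by the two members. N7-C9 forms and N5-C1 forms, joining the terminal nitrogen N5 to the substituted carbon C1 and N7 to C9. No bond breaks as drawn. C9-C1 drops to a single bond and N7-N8 drops to a single bond, while a double bond links N8 and N5 in the product. The one changed group stands on C1, an atom that receives a new bond: in the methyl member the alkene is propene and C1 carries a methyl group; in the isopropoxy member the alkene is isopropyl vinyl ether and C1 carries an isopropoxy group, attached through its oxygen. Each product is a five-membered ring of N7, N8, N5, C1 and C9, a triazoline with the methoxycarbonyl group on N7 and the varied group on C1.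

Gaps of 1.0 kcal/mol or less are left uncalled; both levels use one set of geometries, optimised at B3LYP-D3(BJ)/def2-SVP; the numbers compared are electronic energies in the gas phase; the two barriers have the same kind of zero: the separated molecules.

At B3LYP-D3(BJ)/def2-SVP the calculation gives 13.9 kcal/mol for the methyl member and 16.2 kcal/mol for the isopropoxy member; the methyl member's is the lower by 2.3 kcal/mol.

At ωB97M-V/def2-TZVP one finds a barrier of 21.1 kcal/mol for the methyl member and of 23.8 kcal/mol for the isopropoxy member; the gap is 2.7 kcal/mol, and the lower barrier is the methyl member's.

From B3LYP-D3(BJ)/def2-SVP to ωB97M-V/def2-TZVP the methyl member's barrier moves by +7.2 kcal/mol and the isopropoxy member's by +7.6 kcal/mol; taken as the isopropoxy member's barrier less the methyl member's, the gap is +2.3 kcal/mol at B3LYP-D3(BJ)/def2-SVP and +2.7 kcal/mol at ωB97M-V/def2-TZVP, a move of 0.4 kcal/mol.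

For the 490 pairs counted in this class, which 505 reactions make up, a gap moves by 0.4 kcal/mol in the median where a barrier moves by 6.2 kcal/mol (sizes alone), and by 0.8 kcal/mol or less in eight pairs of ten; where the gap is called at B3LYP-D3(BJ)/def2-SVP, in 278 pairs, the order holds at ωB97M-V/def2-TZVP in 240, turns in none and is too close to call in 38; this pair is among those counted.

Turning to a further pair of the class, the gap at ωB97M-V/def2-TZVP is estimated as the gap at B3LYP-D3(BJ)/def2-SVP, plus or minus 0.8 kcal/mol in eight cases of ten; against a gap's 0.4 kcal/mol, a barrier's own median move is 6.2 kcal/mol: twice as much or more; none of these numbers says how accurate either level is.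

For this pair the gap's move is 0.4 kcal/mol: within the 0.8 kcal/mol that covers eight cases of ten; the methyl member has the lower barrier at B3LYP-D3(BJ)/def2-SVP and at ωB97M-V/def2-TZVP alike: the order holds.

How often such an estimate holds was counted on some computed cases of the class; for further cases it may hold less often.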